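The forecaster looked at `CN(C)[C@@H]1[C@@H](C=O)[C@H:5]2[CH:2]=[CH:1][C@@H:3]1[N:7]=[N:6]2>>CN(C)[C@@H]1[C@@H](C=O)[CH:5]=[CH:2][CH:1]=[CH:3]1.[N:7]#[N:6]` and thought that the nitrogen bridge would leave as dinitrogen.

As drawn, from left to right, this step is a retro-Diels-Alder loss of dinitrogen from the bridged adduct of an azine and an alkene or allene.

What can be read off the drawing? The reactant is built on a six-membered carbon ring. The dimethylamino group stands on the ring carbon bonded to C3, and the aldehyde group stands on the ring carbon bonded to C5. N7 is joined to C3 and N6 to C5, and these two nitrogens are doubly bonded to each other. C1 is joined to C3 and C2 to C5, with a double bond between C1 and C2. The bonds that break are C3-N7 and N6-C5. C3-C1 and C5-C2 rise to a double bond, N7-N6 rises to a triple bond, and C2-C1 drops to a single bond.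

What should the step look like from the structures alone? The forecaster reasoned that both carbon-nitrogen bonds would break in concert. It argued that the new triple bond and the conjugated diene would give the step a large driving force. It concluded that the transition state should be early.

How should the two bonds compare at that point? The forecaster expected them to stretch almost equally. It guessed that C3-N7 might be marginally the longer.

What should the step cost? The forecaster reasoned that the dimethylamino and aldehyde groups would be too remote to shift the barrier by much. The forecaster assumed that dinitrogen should leave on gentle heating.

How far do the two bonds stretch on the way to the saddle point? The optimised reactant has C3-N7 measuring 1.52 Å at the reactant end of the path, and the saddle point has C3-N7 measuring 1.80 Å at the transition state. The forecast of 1.95 Å for C3-N7 is 0.15 Å longer than the calculated value and counts as a hit.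

The second bond starts from N6-C5 measuring 1.53 Å at the reactant end of the path and reaches N6-C5 measuring 1.83 Å at the transition state. The forecast of 1.92 Å for N6-C5 is 0.09 Å longer than the calculated value and counts as a hit.

Now the energies. Unless something else is named, an energy here is an electronic energy at ωB97M-V/def2-TZVP on geometries from B3LYP-D3(BJ)/def2-SVP in the gas phase and a barrier is counted from the reactant at its lowest located minimum. The step as a whole comes out with a -38.7 kcal/mol reaction energy between the separate, relaxed molecules of the two sides, in electronic energy at ωB97M-V/def2-TZVP//B3LYP-D3(BJ)/def2-SVP in the gas phase.

How high is the saddle point? Two continuum media come into the count here. Going from the gas phase to the SMD (solvation model based on density) continuum model of toluene at B3LYP-D3(BJ)/def2-SVP, in electronic energy, moves the barrier, counted from the reactant at its lowest located minimum, by 1.0 kcal/mol: the two values count as about the same. Going from the gas phase to the SMD (solvation model based on density) continuum model of acetonitrile at B3LYP-D3(BJ)/def2-SVP, in electronic energy, raises the barrier, counted from the reactant at its lowest located minimum, by 2.0 kcal/mol.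

Now the five levels side by side. Keeping the structures of the saddle point and of the minima on both sides as B3LYP-D3(BJ)/def2-SVP gave them, the barrier in electronic energy above the reactant at its lowest located minimum in the gas phase is 7.9 kcal/mol at B3LYP-D3(BJ)/def2-SVP, 6.2 kcal/mol at B3LYP-D3(BJ)/def2-TZVP, 9.7 kcal/mol at M06-2X/6-31G(d), 11.2 kcal/mol at ωB97X-D/6-311+G(d,p) and 10.0 kcal/mol at ωB97M-V/def2-TZVP. The blind forecast of 29.0 kcal/mol for the barrier in electronic energy above the reactant at its lowest located minimum at ωB97M-V/def2-TZVP//B3LYP-D3(BJ)/def2-SVP in the gas phase lies 19.0 kcal/mol over the calculated value.

What do the charges on the reacting atoms do? Bond orders are Wiberg bond orders in the IAO basis and charges are IAO charges, at B3LYP-D3(BJ)/def2-SVP. At C3 the path runs from C3 with a charge of -0.06 e at the reactant end of the path to C3 with a charge of -0.07 e at the transition state. At C5 it runs from C5 with a charge of -0.05 e at the reactant end of the path to C5 with a charge of -0.08 e at the transition state.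

What do the bonds look like at the saddle point? The bond order of C3-N7 at the transition state, 0.61, and that of N6-C5, 0.59, are about the same. The carbon framework around them has C3-C1 with a bond order of 1.23 at the transition state, C5-C2 with a bond order of 1.24 and C2-C1 with a bond order of 1.61. The nitrogen pair stands with N7-N6 with a bond order of 2.32.

How far have the breaking bonds come by then? C3-N7 has covered 35% of the way to its product bond order, and N6-C5 has covered 37% of the way to its product bond order. The two breaking bonds have made 36% of their change in bond order on average. N6-C5 and C3-N7 are about equally far along at the transition state. The step has a synchronicity of 0.97 at the transition state, and along the path the bonds change in one stage.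

The blind forecast that the transition state would be early holds: the transition state is early.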